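Start with the bonds to be made and broken in this reaction: `C[C:2](=[O:9])/[CH:3]=[CH:5]\[O:1][SiH2:4]c1ccc(C#N)cc1>>C/[C:2]([O:9][SiH2:4]c1ccc(C#N)cc1)=[CH:3]/[CH:5]=[O:1]`. The step drawn here, read from left to right, is a 1,5-shift of a silyl group between the two oxygens of a silyl enol ether of a 1,3-dicarbonyl compound. Which bonds, then? O9-Si4 forms and O1-Si4 breaks, and these two are the bonds drawn as made and lost. Four others change their order: C2-C3 rises to a double bond, and C5-O1 rises to a double bond, while O9-C2 drops to a single bond and C3-C5 drops to a single bond.

What is the reactant, `C[C:2](=[O:9])/[CH:3]=[CH:5]\[O:1][SiH2:4]c1ccc(C#N)cc1`? Read along its chain. C2 is a ketone carbon: it bears a methyl group, it is doubly bonded to O9, and its third neighbour is C3. C3 carries one hydrogen and is doubly bonded to C5. C5 carries one hydrogen and O1, and O1 is singly bonded to Si4. What does silicon carry beyond O1? Two hydrogens and a benzene ring, and that ring has a cyano group para to silicon. Across the C3-C5 double bond, the acetyl group on C3 and O1 on C5 stand cis as drawn. How are the two oxygens linked? Through the chain O1, C5, C3, C2, O9, with three carbons between them.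

And what is new in the product, `C/[C:2](=[CH:3]/[CH:5]=[O:1])[O:9][SiH2:4]c1ccc(C#N)cc1`? Si4 now sits on O9, and it still bears its two hydrogens and the cyano-substituted ring. C2 bears the methyl group and O9, C3 keeps its one hydrogen, and C5 is an aldehyde carbon with O1 as its carbonyl oxygen. Across the C2-C3 double bond, O9 and the aldehyde group stand cis as drawn.

Gas phase, electronic energies, barriers from the reactant at its lowest located minimum; the geometries come from B3LYP-D3(BJ)/def2-SVP. This step's barrier is 5.6 kcal/mol at B3LYP/def2-SVP and 4.6 kcal/mol at B3LYP-D3(BJ)/def2-SVP: it moves by -1.0 kcal/mol. That move has a median of -0.3 kcal/mol in its class (96 steps computed alike) and runs from -0.8 kcal/mol to +0.4 kcal/mol in eight of ten: this step lies under the lower end of that span. A small median move, -0.3 kcal/mol: what counts on a next step of this class computed alike is the allowance, 0.7 kcal/mol around the barrier at B3LYP/def2-SVP with the median added: it held in eight of ten or more of these steps. On this step itself 5.6 kcal/mol with the median added gives 5.3 kcal/mol, 0.7 kcal/mol from the 4.6 kcal/mol at B3LYP-D3(BJ)/def2-SVP: within that allowance; that allowance is the span's longer side: a step can lie beyond the nearer end of the span and within the allowance; without the median added the miss is 1.0 kcal/mol; this step is one of the 96 steps counted.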